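Study notes, for me later. Read the left side atom by atom. In `[CH:6]#[N+:8][NH-:3]`, C6 carries one hydrogen and is triply bonded to N8. N8 has the formal plus charge and sits between C6 and N3. N3 carries one hydrogen and the formal minus charge. The ends of this three-atom chain are C6 and N3. In `C[C:9]#[C:2]c1cccnc1`, the triple bond joins C9 and C2. C9 bears a methyl group and C2 bears a pyridine ring, linked through a ring carbon. Neither alkyne carbon has a hydrogen. The pyridine nitrogen is not among the labelled atoms.

The whole step as drawn: `[CH:6]#[N+:8][NH-:3].C[C:9]#[C:2]c1cccnc1>>C[c:9]1[cH:6][n:8][nH:3][c:2]1-c1cccnc1`.

The step drawn here, read from left to right, is a 1,3-dipolar cycloaddition of a nitrile imine to an alkyne.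

Comparing the two sides, two bonds form: C6-C9 and N3-C2. The methyl-bearing carbon meets the carbon end of the chain, and the carbon bearing the pyridine ring meets the nitrogen end. On the right, C6 and N3 each keep their hydrogen. The new ring holds C9, C6, N8, N3 and C2, five atoms in all, with the pyridine ring attached at C2. C6-N8, N8-N3 and C9-C2 are ring bonds there as well. The formal charges are gone from the drawing.

What the drawing leaves open is the place and height of the barrier, and how far the new bonds have come there. Conventions for everything below: unless the sentence names something else, read every energy as electronic energy at B3LYP-D3(BJ)/def2-SVP in the gas phase and every barrier as measured from the complex of the two partners. Also, charges are IAO charges and bond orders are Wiberg bond orders in the IAO basis.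

The two labels to watch are C6-C9 and N3-C2. In the calculation, at 1% of the stretch of the path in which the bonds change, the electronic energy at B3LYP-D3(BJ)/def2-SVP in the gas phase is 10.7 kcal/mol above the complex of the two partners, with C6-C9 at 2.59 Å (bond order 0.08), N3-C2 at 2.64 Å (0.06).

Where does the transition state lie? The transition state lies at 20% of the stretch of the path in which the bonds change.

How high is it? The calculation gives a barrier that comes to 13.9 kcal/mol above the complex of the two partners, in electronic energy at B3LYP-D3(BJ)/def2-SVP in the gas phase. A second evaluation gives a barrier that comes to 14.9 kcal/mol above the complex of the two partners, in electronic energy at ωB97M-V/def2-TZVP//B3LYP-D3(BJ)/def2-SVP in the gas phase.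

How far have the two forming bonds come at the transition state? Early or late is judged here by the bond orders: on average the two forming bonds have come 16% of their way at the transition state (early under 40%, late over 60%), which makes it early; the place on the way, in per cent of the stretch, is a second measure.

The path has a single stage.

Now back to C6-C9 and N3-C2 once more, on the far side of the transition state. Computed there, at 74% of the stretch of the path in which the bonds change, the electronic energy at B3LYP-D3(BJ)/def2-SVP in the gas phase is 45.6 kcal/mol below the complex of the two partners, with C6-C9 at 1.53 Å (bond order 1.09), N3-C2 at 1.87 Å (0.84).

The point at 74% of that stretch is not the path's end: its energy stands 53.7 kcal/mol above the minimum at the product end of the path. The whole step has a reaction energy that comes to -99.3 kcal/mol between the minima at the two ends of the path, in electronic energy at B3LYP-D3(BJ)/def2-SVP in the gas phase.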